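What sits on the reacting atoms, before anything happens to them? The step as drawn is `C[C:6](C)(C)[O:9][C@H:3](C)[NH:5]N>>C[C:6](C)(C)[NH:5]N.C[CH:3]=[O:9]`. C3 carries a methyl group and a hydrogen, and it is bonded to both O9 and N5. O9 links C3 to C6, and C6 carries three methyl groups. N5 carries a hydrogen and the terminal amino group. Comparing the two sides of the arrow tells us what has to change. C6-O9 breaks, C3-N5 breaks, C6-N5 forms, and C3-O9 rises to a double bond. The carbon with its three methyl groups thus passes from oxygen to nitrogen, and the two-carbon fragment leaves as `CC=O`. At the saddle point, the reacting atoms form a ring of four atoms.

The drawing stops there, since it holds no energy. The saddle point and the minima on both sides were optimised at B3LYP-D3(BJ)/def2-SVP in gas phase, and every other level here is a single point on those geometries. A sceptic has to ask three things. How high is this barrier at the level of the geometry? What do the other levels give for the same structures? And how large is each difference?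

Some ground rules come first: energies are given in electronic energy at B3LYP-D3(BJ)/def2-SVP in the gas phase, unless something else is named, and a barrier is counted from the minimum at the reactant end of the path. The starting figure from the calculation is a 63.0 kcal/mol barrier in electronic energy above the minimum at the reactant end of the path at B3LYP-D3(BJ)/def2-SVP in the gas phase. What remains once the dispersion term is taken out? Here the answer is a 64.7 kcal/mol barrier in electronic energy above the minimum at the reactant end of the path at B3LYP/def2-SVP//B3LYP-D3(BJ)/def2-SVP in the gas phase. A different functional and a different basis set enter with the next single point, which gives a 72.6 kcal/mol barrier in electronic energy above the minimum at the reactant end of the path at M06-2X/def2-TZVP//B3LYP-D3(BJ)/def2-SVP in the gas phase. The last single point gives a 69.6 kcal/mol barrier in electronic energy above the minimum at the reactant end of the path at ωB97M-V/def2-TZVP//B3LYP-D3(BJ)/def2-SVP in the gas phase.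

And what separates the two ends of the path? The calculation has a reaction energy of 3.6 kcal/mol in electronic energy between the minima at the two ends of the path at B3LYP-D3(BJ)/def2-SVP in the gas phase. Taking out the dispersion term leaves a reaction energy of 4.1 kcal/mol in electronic energy between the minima at the two ends of the path at B3LYP/def2-SVP//B3LYP-D3(BJ)/def2-SVP in the gas phase. The next single point brings a reaction energy of 6.3 kcal/mol in electronic energy between the minima at the two ends of the path at M06-2X/def2-TZVP//B3LYP-D3(BJ)/def2-SVP in the gas phase. The last one brings a reaction energy of 5.0 kcal/mol in electronic energy between the minima at the two ends of the path at ωB97M-V/def2-TZVP//B3LYP-D3(BJ)/def2-SVP in the gas phase.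

Only the differences in the barrier remain to be pinned down, taken in the same order. What does the dispersion term contribute? Its part is plain: at B3LYP-D3(BJ)/def2-SVP, in electronic energy, the D3(BJ) dispersion term lowers the barrier, counted from the minimum at the reactant end of the path, by 1.7 kcal/mol. For the first of the two other single points, set against B3LYP-D3(BJ)/def2-SVP, M06-2X/def2-TZVP//B3LYP-D3(BJ)/def2-SVP raises the barrier, counted from the minimum at the reactant end of the path, by 9.7 kcal/mol, both in electronic energy in the gas phase. For the second, set against B3LYP-D3(BJ)/def2-SVP, ωB97M-V/def2-TZVP//B3LYP-D3(BJ)/def2-SVP raises the barrier, counted from the minimum at the reactant end of the path, by 6.7 kcal/mol, both in electronic energy in the gas phase.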